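What can be said about the height of this barrier before anything is computed for this molecule? The drawings come first, and they already fix which bonds have to change.

The reactant is `CC(=O)N(C)OC=O`, with labels `C[C:8](=O)[N:7](C)O[CH:1]=[O:6]`. The nitrogen N7 carries a methyl group, the acetyl carbon C8 and an oxygen, and that oxygen leads on to the formyl carbon C1, which is doubly bonded to O6. The product is `CC(=O)OC1ON1C`, with labels `C[C:8](=O)[O:6][CH:1]1O[N:7]1C`. In it N7, C1 and the bridging oxygen make a ring of three atoms, and the acetyl group now hangs on O6.

Which bonds does that demand? N7-C1 forms and closes the small ring. C8-O6 forms, and N7-C8 breaks, so the acetyl group moves from nitrogen to oxygen. C1-O6 drops to a single bond. The reacting atoms N7, C1, O6 and C8 form a ring of four atoms at the transition state.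

Is there a group of related reactions to lean on, and what holds it together?

What makes these reactions one class: N7-C1 and C8-O6 form, N7-C8 breaks, and C1-O6 changes its bond order; one reactant molecule; the RGD1 data set, computed anew at B3LYP-D3(BJ)/def2-SVP. Nothing else is shared by rule. The numbers of the class are counted over the 33 reactions of this class from the RGD1 data set that we have computed anew, each with a path of our own that joins its two ends.

In what terms are the energies given? Throughout, the level is ωB97M-V/def2-TZVP//B3LYP-D3(BJ)/def2-SVP in the gas phase and the energies are given in electronic energy, unless something else is named; a barrier is counted from the minimum at the reactant end of the path.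

Where do the barriers of the class lie? The anchor is a median barrier of the class of 67.8 kcal/mol in electronic energy above the minimum at the reactant end of the path. Toward the upper end of the spread stands a 90th-percentile barrier of the class of 78.5 kcal/mol.

What does the card say for this molecule, and how did that turn out? Here the class card's estimate of 68.2 kcal/mol for the barrier in electronic energy above the minimum at the reactant end of the path at ωB97M-V/def2-TZVP//B3LYP-D3(BJ)/def2-SVP in the gas phase, made without this reaction, came out 9.6 kcal/mol too high.

How good is such an estimate across the counted reactions? The test by omission yields a mean absolute error of 6.2 kcal/mol for the card's own estimate of the barrier in electronic energy (the median of the other members), each member left out in turn.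

What does the calculation find for the molecule itself? The climb comes out as a barrier of 58.6 kcal/mol in electronic energy above the minimum at the reactant end of the path at ωB97M-V/def2-TZVP//B3LYP-D3(BJ)/def2-SVP in the gas phase. From one end of the path to the other there is a reaction energy of 25.8 kcal/mol in electronic energy between the minima at the two ends of the path at ωB97M-V/def2-TZVP//B3LYP-D3(BJ)/def2-SVP in the gas phase.

Where on the path does the saddle point lie, and how far has each bond come there? A word on the measure is needed: the bond orders are of Wiberg's kind, in the IAO basis, at B3LYP-D3(BJ)/def2-SVP. By that measure the saddle point is late. Among the three bonds, N7-C1 is further along than C8-O6 at the transition state, and at the transition state, N7-C1 is further along than N7-C8. For the remaining pair, at the transition state, C8-O6 is less advanced than N7-C8.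

Can lengths be estimated in the same way as the barrier? The card holds a median N7-C1 length of 1.49 Å at the transition states of the class and a 90th-percentile N7-C1 length of 1.60 Å. Beside them it holds a 90th-percentile C8-O6 length of 1.90 Å and a 10th-percentile N7-C8 length of 1.60 Å.

How did the card do for the bond that closes the ring? Here the class card's estimate of 1.49 Å for N7-C1 at the transition state, made without this reaction, came out 0.04 Å too long.

And for the two bonds of the migrating acetyl carbon? On the oxygen side, the class card's estimate of 1.81 Å for C8-O6 at the transition state, made without this reaction, came out 0.11 Å too short. On the nitrogen side, the class card's estimate of 1.72 Å for N7-C8 at the transition state, made without this reaction, came out 0.11 Å too short.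

What are the lengths in this reaction's own optimised saddle point? It has N7-C1 at 1.45 Å and C8-O6 at 1.92 Å and N7-C8 at 1.83 Å at the transition state.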